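Let us put the bonds on the board before anything else. In `C[c:6]1[cH:9][c:1](C)[nH][c:7]1N>>C[C:6]1=[CH:9][C:1]2(C)N[C:7]12N` one new bond appears: C7-C1 forms. Which other reactions change the same bonds, and what can they tell us about this one while we still have only the drawings?

We read the starting material, `C[c:6]1[cH:9][c:1](C)[nH][c:7]1N`, atom by atom. It is a ring of five atoms, four carbons and one nitrogen. C7 carries the amino group and C1 carries a methyl group, and these two carbons sit on either side of the ring nitrogen. C6, next to C7, holds the other methyl group, and C9 stands between C6 and C1 with its hydrogen. In the product, `C[C:6]1=[CH:9][C:1]2(C)N[C:7]12N`, C7 is joined to C1 across the ring, so the nitrogen now closes a ring of three atoms with them, and C7, C6, C9 and C1 make a ring of four atoms beside it. At the transition state the reacting atoms C7 and C1 form a ring of three atoms with the ring nitrogen, a spectator, while the bonds that change make up the ring of four. Around it the drawing rearranges itself: C6-C9 rises to a double bond, while C7-C6 drops to a single bond and C1-C9 drops to a single bond.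

Now to the company this reaction keeps. The class is defined by the bonds that form and change their bond order (C7-C1 forms, and C7-C6 and C6-C9 and C1-C9 change their bond order), by one reactant molecule and by the RGD1 data set, computed anew at B3LYP-D3(BJ)/def2-SVP; nothing else is shared by rule. The numbers of the class are counted over the 37 reactions of this class from the RGD1 data set that we have computed anew, each with a path of our own that joins its two ends.

We take geometry before energy. How long is the new bond at the saddle points of that set? The card shows a median C7-C1 length of 1.88 Å at the transition states of the class, framed by a 10th-percentile C7-C1 length of 1.85 Å and a 90th-percentile C7-C1 length of 1.94 Å. What does that say for our own molecule, left out of the count? Here the class card's estimate of 1.88 Å for C7-C1 at the transition state, made without this reaction, came out 0.03 Å too short. The optimised saddle point itself has C7-C1 measuring 1.91 Å at the transition state, and as to its place on the path, this is an early transition state.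

Only now do we ask how high the climb is. A word on conventions comes before the energies: unless something else is named, an energy here is an electronic energy at ωB97M-V/def2-TZVP on geometries from B3LYP-D3(BJ)/def2-SVP in the gas phase, and a barrier is counted from the minimum at the reactant end of the path. The anchor we write on the board is a median barrier of the class of 84.2 kcal/mol in electronic energy above the minimum at the reactant end of the path. Below it we note a 10th-percentile barrier of the class of 80.1 kcal/mol. How do the products of the set lie against their reactants? The card holds a median reaction energy of the class of 66.3 kcal/mol in electronic energy.

From the set we move to the single case. For our molecule, the class card's estimate of 83.5 kcal/mol for the barrier in electronic energy above the minimum at the reactant end of the path at ωB97M-V/def2-TZVP//B3LYP-D3(BJ)/def2-SVP in the gas phase, made without this reaction, came out 12.5 kcal/mol too low. How good is such a card when it is tested on its own entries? That test yields a mean absolute error of 6.6 kcal/mol for the card's own estimate of the barrier in electronic energy (the median of the other members), each member left out in turn.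

What remains is the pair of energies that belong to this reaction alone. Between its two ends the calculation finds a reaction energy of 71.5 kcal/mol in electronic energy between the minima at the two ends of the path at ωB97M-V/def2-TZVP//B3LYP-D3(BJ)/def2-SVP in the gas phase. And for the closure of C7-C1 in our molecule we write down a barrier of 96.0 kcal/mol in electronic energy above the minimum at the reactant end of the path at ωB97M-V/def2-TZVP//B3LYP-D3(BJ)/def2-SVP in the gas phase.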